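`COC(=O)C[N+:5](=[CH2:1])[O-:6].O=[N+]([O-])/[CH:9]=[CH:2]/C(F)(F)F`

Begin with the ring of five atoms in which the bonds change: C1, N5 and O6 come from `COC(=O)C[N+:5](=[CH2:1])[O-:6]`, and C9 and C2 come from `O=[N+]([O-])/[CH:9]=[CH:2]/C(F)(F)F`. Look at the ends of the three-atom unit, C1 and O6, and at the two alkene carbons they have to reach. C9 carries the nitro group, and C2 carries the trifluoromethyl group. How many ways are there to close the ring?

As far as the connections go, there are two. In `COC(=O)C[N+:5](=[CH2:1])[O-:6].O=[N+]([O-])/[CH:9]=[CH:2]/C(F)(F)F>>COC(=O)C[N:5]1[CH2:1][C@H:9]([N+](=O)[O-])[C@@H:2](C(F)(F)F)[O:6]1`, C1-C9 forms and O6-C2 forms, and the nitro-bearing carbon ends up at carbon. In `COC(=O)C[N+:5](=[CH2:1])[O-:6].O=[N+]([O-])/[CH:9]=[CH:2]/C(F)(F)F>>COC(=O)C[N:5]1[CH2:1][C@H:2](C(F)(F)F)[C@@H:9]([N+](=O)[O-])[O:6]1`, C1-C2 forms and O6-C9 forms, and the nitro-bearing carbon ends up at oxygen. Either way, C1-N5 drops to a single bond, and so does the bond between the two alkene carbons. Each connection then comes in an exo and an endo form, named by the nitro group, which gives you four paths.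

What is open? You want to know how far the new bonds have come at each transition state, how high each barrier is, and whether the connection or the exo and endo name separates the paths. Two conventions come in here. By bond order is meant the Wiberg bond order in the IAO basis, by charge the IAO charge, at B3LYP-D3(BJ)/def2-SVP. For the heights, energies are given in electronic energy at ωB97M-V/def2-TZVP//B3LYP-D3(BJ)/def2-SVP in the gas phase and a barrier is counted from the separated molecules, unless something else is named.

Take the paths in turn, starting with the exo form of the carbon connection. The two forming bonds have made 38% of their change in bond order on average at the transition state of the exo nitro-bearing carbon at carbon path. That path has a barrier of 0.4 kcal/mol in electronic energy above the separated molecules at ωB97M-V/def2-TZVP//B3LYP-D3(BJ)/def2-SVP in the gas phase on the exo nitro-bearing carbon at carbon path. Now the other connection, in its endo form. The two forming bonds have made 35% of their change in bond order on average at the transition state of the endo nitro-bearing carbon at oxygen path. Here the calculation finds a barrier of -0.5 kcal/mol in electronic energy above the separated molecules at ωB97M-V/def2-TZVP//B3LYP-D3(BJ)/def2-SVP in the gas phase on the endo nitro-bearing carbon at oxygen path. Back to the carbon connection, this time endo. The two forming bonds have made 38% of their change in bond order on average at the transition state of the endo nitro-bearing carbon at carbon path. This path comes to a barrier of -1.1 kcal/mol in electronic energy above the separated molecules at ωB97M-V/def2-TZVP//B3LYP-D3(BJ)/def2-SVP in the gas phase on the endo nitro-bearing carbon at carbon path. That leaves the exo form of the oxygen connection. The two forming bonds have made 35% of their change in bond order on average at the transition state of the exo nitro-bearing carbon at oxygen path. Its transition state gives a barrier of 1.3 kcal/mol in electronic energy above the separated molecules at ωB97M-V/def2-TZVP//B3LYP-D3(BJ)/def2-SVP in the gas phase on the exo nitro-bearing carbon at oxygen path.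

So what about the two endo paths? The barrier in electronic energy above the separated molecules at ωB97M-V/def2-TZVP//B3LYP-D3(BJ)/def2-SVP in the gas phase of the endo nitro-bearing carbon at carbon path and that of the endo nitro-bearing carbon at oxygen path lie 0.6 kcal/mol apart, which counts as about the same. The endo nitro-bearing carbon at carbon path and the endo nitro-bearing carbon at oxygen path lie too close to name a winner. And exo against endo on the carbon connection? The barrier in electronic energy above the separated molecules at ωB97M-V/def2-TZVP//B3LYP-D3(BJ)/def2-SVP in the gas phase on the exo nitro-bearing carbon at carbon path, 0.4 kcal/mol, is higher than that on the endo nitro-bearing carbon at carbon path, -1.1 kcal/mol. What about the two exo paths? The barrier in electronic energy above the separated molecules at ωB97M-V/def2-TZVP//B3LYP-D3(BJ)/def2-SVP in the gas phase on the exo nitro-bearing carbon at carbon path, 0.4 kcal/mol, and that on the exo nitro-bearing carbon at oxygen path, 1.3 kcal/mol, are about the same. Across the series, the calculation has a range of 2.4 kcal/mol between the lowest and the highest value of the barrier in electronic energy above the separated molecules at ωB97M-V/def2-TZVP//B3LYP-D3(BJ)/def2-SVP in the gas phase in the series.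

Now the transition states themselves. Where do they stand along the path? The transition state is early in all four paths. How evenly do the two new bonds grow? In rising order of the synchronicity at the transition state: the endo nitro-bearing carbon at oxygen path, 0.77, and the exo nitro-bearing carbon at oxygen path, 0.80, about the same; the endo nitro-bearing carbon at carbon path, 0.86, and the exo nitro-bearing carbon at carbon path, 0.90, about the same. On the endo path of the oxygen connection, which new bond has come further? At the transition state of the endo nitro-bearing carbon at oxygen path, O6-C9 is less advanced than C1-C2.

Look next at the two alkene carbons on that same path, where the calculation shows a charge of -0.21 e on C2 at the transition state of the endo nitro-bearing carbon at oxygen path and a charge of -0.05 e on C9. On the endo path of the carbon connection, the transition state has a charge of -0.17 e on C9 at the transition state of the endo nitro-bearing carbon at carbon path and a charge of -0.09 e on C2.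

Finally, the ring products. In rising order of the reaction energy in electronic energy between the separate, relaxed molecules of the two sides at ωB97M-V/def2-TZVP//B3LYP-D3(BJ)/def2-SVP in the gas phase: the endo nitro-bearing carbon at oxygen path, -46.9 kcal/mol; the exo nitro-bearing carbon at oxygen path, -45.6 kcal/mol; the exo nitro-bearing carbon at carbon path, -40.2 kcal/mol, and the endo nitro-bearing carbon at carbon path, -39.6 kcal/mol, about the same.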